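Which bonds are made and broken in `C[C:6]1=[CH:1]C[CH:5]=[CH:7]1.N#C[C:4]#[CH:2]>>C[C:6]1=[CH:7][C@H:5]2C[C@@H:1]1[CH:2]=[C:4]2C#N`, and what happens to the barrier of this step from one calculation to the other?

The step drawn here, read from left to right, is a Diels-Alder reaction with an alkyne as the dienophile.

Two new carbon-carbon bonds have to be made: C1-C2 forms and C5-C4 forms. Nothing breaks outright, and the other four changes are changes of bond order. To place them, look at each molecule in turn.

The ring molecule is a methylcyclopentadiene: a five-membered carbon ring with one double bond between C1 and C6 and another between C5 and C7. A single bond joins C6 to C7, and a methylene carbon links C1 to C5 and closes the ring. C6 bears a methyl group, while C1, C5 and C7 each bear one hydrogen. The chain C1, C6, C7, C5 is therefore the diene, with C1 and C5 at its ends.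

The other molecule is cyanoacetylene, with a triple bond between C2 and C4. C2 bears one hydrogen and C4 bears the cyano group. C2 bonds to C1, and C4 bonds to C5.

Within the diene, C1-C6 drops to a single bond, C7-C5 drops to a single bond, and C6-C7 rises to a double bond. In the alkyne, C2-C4 drops from a triple to a double bond.

What is new in the product is a bicyclic skeleton: C1 and C5 are now bridgeheads, each a stereocentre holding one hydrogen, joined through the methylene carbon, through C6 and C7, and through C2 and C4.

Both barriers are electronic energies in the gas phase, counted from the separated molecules, on geometries from B3LYP-D3(BJ)/def2-SVP. +2.7 kcal/mol: by so much this step's barrier moves from B3LYP-D3(BJ)/def2-SVP, 9.5 kcal/mol, to B3LYP-D3(BJ)/def2-TZVP, 12.2 kcal/mol. For that change the class's median is +2.5 kcal/mol over 78 steps computed alike; eight of ten lie between +1.6 kcal/mol and +3.1 kcal/mol; this step lies inside that span. For a next step of this class computed alike: add the class's median to the barrier at B3LYP-D3(BJ)/def2-SVP and allow for 0.9 kcal/mol: so near the sum came to the barrier at B3LYP-D3(BJ)/def2-TZVP in eight of ten or more of these steps. For this step too the sum came within the allowance: 12.0 kcal/mol, 0.2 kcal/mol from its barrier at B3LYP-D3(BJ)/def2-TZVP.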